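In `O=[c:6]1[o:7][n:2][c:3](-[c:8]2ccc(-c3c(F)c(F)c(F)c(F)c3F)cc2)[o:9]1>>O=[C:6]=[O:7].Fc1c(F)c(F)c(-c2cc[c:8]([N:2]=[C:3]=[O:9])cc2)c(F)c1F` the bonds to be made and broken are these: C8-N2 forms, while C8-C3, N2-O7 and C6-O9 break. C3-O9 rises to a double bond, and O7-C6 rises to a double bond. That makes one new bond against three lost, all in the same step.

Where do these bonds lie? The reactant holds a five-membered ring of C6, O7, N2, C3 and O9. C6 carries a carbonyl oxygen outside the ring and is bonded to both ring oxygens. N2 stands between O7 and C3, and C3 stands between N2 and O9. Two of the bonds that break, N2-O7 and C6-O9, lie in this ring. Cutting both splits it into two fragments: C6 with O7 and the carbonyl oxygen, and the chain N2, C3, O9.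

What leaves? The first fragment has three atoms, and they make up `O=[C:6]=[O:7]`, carbon dioxide. O7-C6 rises to a double bond, and C6 then has two double bonds to oxygen.

What stays behind? The chain N2, C3, O9 remains, with C3-O9 rising to a double bond. Taken alone, this chain still carries the aryl group on C3 through C8-C3. The product `[O:9]=[C:3]=[N:2][c:8]1ccc(-c2c(F)c(F)c(F)c(F)c2F)cc1` has that group on nitrogen, and the chain is now an isocyanate group. So C8-C3 breaks, C8-N2 forms, and the aryl group passes from carbon to nitrogen.

What of the rest of the molecule? C8 belongs to a six-membered ring, and the pentafluorophenyl group stands on the carbon para to C8. These rings come through the step as drawn.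

How high is the step that makes all these changes?

No structure was relaxed in a solvent: each number there rests on single points at the gas-phase geometries and is set against the gas phase; energies are electronic, at B3LYP-D3(BJ)/def2-SVP, the barrier counted from the minimum at the reactant end of the path; 0.5 kcal/mol or less counts as about the same.

The calculation gives the step a barrier of 42.4 kcal/mol in the gas phase.

With the conductor-like model, acetonitrile lowers the barrier by 0.5 kcal/mol; toluene lowers it by 0.3 kcal/mol: both count as about the same as in the gas phase.

With SMD, acetonitrile lowers the barrier by 0.6 kcal/mol; toluene lowers it by 0.2 kcal/mol: the second counts as about the same as in the gas phase.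

The conductor-like model and SMD lie within 0.5 kcal/mol of each other in the barrier, for each solvent.

By charge is meant the IAO charge.

The labelled atoms are the ring atoms C6, O7, N2, C3 and O9 and the aryl carbon C8 as drawn; at them C8-N2 forms, C8-C3, N2-O7 and C6-O9 break, C3-O9 rises to a double bond, and O7-C6 rises to a double bond.

At the transition state the labelled atoms bear 0.37 e more charge, signs aside, than at the reactant end of the path.

Of every 100 steps computed alike whose labelled atoms bear over 0.10 e more charge, signs aside, at the transition state, acetonitrile in the conductor-like model lowers the barrier in 62, leaves it about the same in 21 and raises it in 17: this step is one of the 21 with about the same barrier; in SMD acetonitrile lowers this step's barrier.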